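Start with what sits on and next to the reacting atoms in this reaction: `C[C:6](N)([NH:8][NH:4]N)[CH2:7]O>>C[C-:6](N)/[NH+:8]=[N:4]/N.O[CH3:7]`. The steps of one class all share one pattern of changing bonds between the same elements; in this step a carbon-hydrogen bond forms, a carbon-carbon bond breaks, a hydrogen-nitrogen bond breaks and a nitrogen-nitrogen single bond becomes a double bond; the members are steps that start from one molecule, taken from a public data set and computed anew. Of a structure only the changing bonds, and which of them have an atom in common, decide on membership; 10 non-hydrogen atoms is the largest member's size. What do you have in the reactant? You have one open-chain molecule built round C6, a carbon with four neighbours: a methyl group, an amino group, the hydroxymethyl carbon C7 and the nitrogen N8. From N8 a chain of three nitrogen atoms runs on. N8 carries one hydrogen and is bonded to N4, and N4 carries H4 and a terminal amino group. Where is the hydrogen headed? Count along the bonds from H4 and you pass N4, N8 and C6 to reach C7, the atom at the other end of that chain. The bond N4-H4 breaks, C6-C7 breaks and C7-H4 forms. What comes out of it? You get two molecules. C7 departs with its hydroxyl group, its two hydrogens and H4, and that is methanol. The other product is new at three atoms: C6 now has three neighbours and a formal negative charge, N8 has a formal positive charge, and a new double bond links N8 and N4. Counted from the minimum at the reactant end of the path: electronic energies, gas phase, geometries from B3LYP-D3(BJ)/def2-SVP throughout. The barrier of this step: 64.2 kcal/mol at M06-2X/def2-TZVP; 64.3 kcal/mol at ωB97M-V/def2-TZVP; the move, +0.1 kcal/mol. Of its class 57 steps are computed alike: for them that move has a median of 0.0 kcal/mol, and eight of ten lie between -0.5 kcal/mol and +0.4 kcal/mol: this step lies inside that span. The class's median move is small, 0.0 kcal/mol, so it is the allowance that counts; what carries over to a next step computed alike is the barrier at M06-2X/def2-TZVP plus the class's median, with an allowance of 0.5 kcal/mol, as an estimate of the barrier at ωB97M-V/def2-TZVP: it held in eight of ten or more of these steps. Taken as it is, this step's barrier at M06-2X/def2-TZVP misses the one at ωB97M-V/def2-TZVP by 0.1 kcal/mol; once the median is added the distance is 0.1 kcal/mol (the sum: 64.2 kcal/mol): within the allowance. The 57 steps counted include this step.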